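`[C@@H:8]1(Cc2c(O1)ccc(C[C@H]1SC(NC1=O)=O)c2)[C:1]1([CH3:7])[CH2:5][CH2:2][CH2:4][CH2:3][CH2:6]1`

The groups next to the moving part both sit on C1: methyl C7, and C8, a ring carbon that carries oxygen and belongs to a dihydrofuran fused to a benzene ring. Beyond it, that benzene ring bears a methylene link to a thiazolidinedione. The molecule is `[C@@H:8]1(Cc2c(O1)ccc(C[C@H]1SC(NC1=O)=O)c2)[C:1]1([CH3:7])[CH2:5][CH2:2][CH2:4][CH2:3][CH2:6]1`. The moving part is the ring C1-C6-C3-C4-C2-C5, in which C1 is the quaternary centre and C2, C3, C4, C5 and C6 are methylene carbons. The step is a cyclohexane ring leaving its chair. The chair is the one in which C7 on C1 is axial and C8 on C1 is equatorial. The path starts from this chair, which need not be the lower one. The neural network potential OrbMol v2 supplied energies and coordinates.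

The forecaster took the unsubstituted ring as the reference, with a crest well above the chair and a twist-boat partway up to it. It then reasoned that axial methyl C7 pressed against the axial hydrogens across the ring, which raised the starting minimum, and that leaving the chair released part of that strain, lowering both the barrier and the end energy relative to the start. Against this, it judged that the branched carbon C8 made any crest involving torsion about C1 costly, as flattening there squeezed C7 and C8 together and eclipsed C1-C5 and C1-C6 against them. It noted that the path could avoid this cost by placing the flattened segment away from C1, and that the twist-boat could put C1 where both groups were roughly isoclinal. It concluded that the effects nearly cancelled for the barrier, with a slight net lowering, and that the end form lay a little below the parent value, as the relief was retained there. The remote thiazolidinedione and aromatic portion, it decided, played no part.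

The calculation answers in order, shape first and energy after. The two minima are a chair and a boat-like form. The potential was fitted to ωB97M-V in def2-TZVPD. The total pucker of the ring is 0.56 Å in the chair, 0.59 Å at the top of the barrier and 0.75 Å in the boat-like form. How much does the ring pay on leaving the chair? Gas-phase electronic energy is meant, counted from the starting minimum. The ring makes a climb of 10.6 kcal/mol to the saddle point. A single starting conformer lies behind the barrier. For the barrier the guess stood at 10.3 kcal/mol, 0.3 kcal/mol too low. How far does the end form lie from the start? The second minimum sits 6.0 kcal/mol above the first. The calculation gives 4.6 kcal/mol for the reverse step. The guess of 4.8 kcal/mol for the end minus the start came out 1.2 kcal/mol too low. Other ways out of this chair, and the other chair, were not computed.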